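I start at the reactant end of the path, with every bond still as drawn. The reaction is `CCC[CH2:3][OH:1].C[C@@H](Cl)[CH:5]=[O:4]>>CCC[CH:3]=[O:1].C[C@@H](Cl)[CH2:5][OH:4]`. Two molecules stand on the left. One is the alcohol `CCCCO`, the other the carbonyl partner `C[C@@H](Cl)C=O`. The step drawn here, read from left to right, is an uncatalysed transfer of two hydrogens from an alcohol to a carbonyl group.

I read the left side atom by atom. C3 sits at the end of the four-carbon chain and carries O1. C3 also carries H3, and O1 carries H1. In the other molecule, C5 is double-bonded to O4. The carbon next to C5 bears the chlorine and a methyl group.

Now the right side. C3 and O1 are double-bonded there. C5 carries the former H3, and O4 carries the former H1. I write down what that takes. H3-C3 breaks. O1-H1 breaks. H3-C5 forms. H1-O4 forms. C3-O1 rises to a double bond. C5-O4 drops to a single bond. So C5 ends with two hydrogens on it, and C3 with one. Two hydrogens move, H3 and H1. That much is settled by the drawing alone.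

For the rest I need the calculation, and I fix the terms once. The setting, unless another is named: electronic energy, B3LYP-D3(BJ)/def2-SVP, the gas phase, with a barrier measured from the complex of the two partners. For the bonds, charges are IAO charges and bond orders are Wiberg bond orders in the IAO basis.

I follow H3 and H1 from here. I check their distances to C5 and O4 on the climb, and to C3 and O1 as well. The point at 25% of the stretch of the path in which the bonds change has an electronic energy at B3LYP-D3(BJ)/def2-SVP in the gas phase of 16.9 kcal/mol above the complex of the two partners, with 1.65 Å for H3-C5 (bond order 0.13), 1.53 Å for H1-O4 (0.14), 1.13 Å for H3-C3 (0.80), 0.99 Å for O1-H1 (0.73).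

I keep my eye on the two bonds that must break. Do H3-C3 and O1-H1 change together or one after the other? Along the path H3-C3 and O1-H1 change together. I note that and go on to the top of the path.

Where does the transition state lie? Judged by how far the bond changes have come at the transition state, 48% on average (under 40% early, over 60% late), the transition state is central; the per cent of the stretch says where it lies on the way, which is another measure. I commit to that placing.

How high is the saddle point? The calculation finds a 27.1 kcal/mol barrier at B3LYP-D3(BJ)/def2-SVP in the gas phase, in electronic energy, above the complex of the two partners. Beside it I set a 31.0 kcal/mol barrier at ωB97M-V/def2-TZVP//B3LYP-D3(BJ)/def2-SVP in the gas phase, in electronic energy, above the complex of the two partners.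

I turn to H3 at the top. At the transition state, H3-C3 and H3-C5 are about equally far along. Then H1. H1-O4 and O1-H1 are about equally far along at the transition state.

Past the top I go back to the same four bonds, with H3-C5 and H1-O4 as the ones to read. The point at 74% of the stretch of the path in which the bonds change has an electronic energy at B3LYP-D3(BJ)/def2-SVP in the gas phase of 14.1 kcal/mol above the complex of the two partners, with 1.11 Å for H3-C5 (bond order 0.82), 0.99 Å for H1-O4 (0.70), 1.66 Å for H3-C3 (0.12), 1.48 Å for O1-H1 (0.16). The path goes on beyond the point at 74% of that stretch: the energy there is still 18.2 kcal/mol above the minimum at the product end of the path. The calculation gives a reaction energy of -4.1 kcal/mol at B3LYP-D3(BJ)/def2-SVP in the gas phase, in electronic energy, between the minima at the two ends of the path.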